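Notes to self on the formyl shift in `C=[C:4]([CH:7]=O)/[C:5](O)=[CH:9]\O`. Start with what sits where. C4 carries a terminal methylene through a double bond, the formyl carbon C7, and a single bond to C5. C5 bears a hydroxyl group and is drawn with a double bond to C9, which bears a second hydroxyl group and one hydrogen. In the product `C=[C:4]=[C:5](O)[C@H:9](O)[CH:7]=O` the formyl group stands on C9, now a saturated stereocentre, and C4 is the middle carbon of two cumulated double bonds.

Bookkeeping of the bonds. C9-C7 forms. C4-C7 breaks. C5-C4 rises to a double bond. C5-C9 drops to a single bond. The reacting atoms C4, C5, C9 and C7 make a ring of four atoms at the transition state.

What would one expect from the drawings alone? The forecaster reasoned that the product gives up the conjugation of the reactant and takes on a cumulated diene, so that it should lie above the reactant. From that the forecaster inferred that the transition state would resemble the product and would sit late. The forecaster pictured the migrating carbon bridging both termini at once, and it thought that such a shift across three carbons is poorly set up in orbital terms. The two hydroxyl groups were expected to ease the climb somewhat, but the forecaster judged that the barrier would stay high. On sequence, the forecaster expected the old bond to the formyl carbon to stretch ahead of the new one, since its breaking should be what develops the allene. No intermediate was expected, so the forecaster concluded that the path would run in a single stage.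

Now along the path. Conventions before anything else: energies are given in electronic energy at B3LYP-D3(BJ)/def2-SVP in the gas phase, unless something else is named, and a barrier is counted from the minimum at the reactant end of the path. Also, by bond order is meant the Wiberg bond order in the IAO basis, by charge the IAO charge.

The place to look is C7 and its distances to the two termini. In the middle of the stretch, at 50% of the stretch of the path in which the bonds change the electronic energy at B3LYP-D3(BJ)/def2-SVP in the gas phase is 65.3 kcal/mol above the minimum at the reactant end of the path, with C9-C7 at 2.15 Å (bond order 0.23), C4-C7 at 1.87 Å (0.66). Where is the top of the path? The transition state lies at 61% of the stretch of the path in which the bonds change. On the position of the saddle point, the blind forecast that the transition state would be late does not hold: judged by how far the bond changes have come, the transition state is central.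

How high is it? The calculation gives a barrier of 73.3 kcal/mol in electronic energy above the minimum at the reactant end of the path at B3LYP-D3(BJ)/def2-SVP in the gas phase. A single-point check on the same geometry yields a barrier of 71.0 kcal/mol in electronic energy above the minimum at the reactant end of the path at ωB97M-V/def2-TZVP//B3LYP-D3(BJ)/def2-SVP in the gas phase. For the height, then: the blind forecast of 40.0 kcal/mol for the barrier in electronic energy above the minimum at the reactant end of the path at B3LYP-D3(BJ)/def2-SVP in the gas phase was 33.3 kcal/mol too low.

Next question: do the two bonds to C7 switch one by one? The midpoints are what there is to go on. C4-C7 is half changed at 57% of the stretch of the path in which the bonds change. C9-C7 is half changed at 64% of that stretch. Regarding the sequence, the blind forecast that C4-C7 would change before C9-C7 along the path has the numbers leaning in its favour: they put C4-C7 ahead, though not by enough on every measure for a firm call.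

The forecast that the path would run in one stage holds: the path runs in one stage.

Lastly the product end, again watching C7 between C4 and C9: at 100% of the stretch of the path in which the bonds change the electronic energy at B3LYP-D3(BJ)/def2-SVP in the gas phase is 38.2 kcal/mol above the minimum at the reactant end of the path, with C9-C7 at 1.56 Å (bond order 0.89), C4-C7 at 2.59 Å (0.06).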